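As drawn, `C[C:9]#[N+:6][CH2-:1]` carries a methyl group on C9. C9 is bonded to the positively charged N6, and the other neighbour of N6 is C1, a bare methylene with a formal negative charge. Its partner `C[C:5](C)=[CH:4]C1CC1` has a double bond between C4 and C5: C5 bears two methyl groups, while C4 bears one hydrogen and a cyclopropyl ring. Two carbon ends of one molecule thus meet two alkene carbons of the other, and they can pair in two ways.

The methyl-bearing carbon at substituted carbon path is `C[C:9]#[N+:6][CH2-:1].C[C:5](C)=[CH:4]C1CC1>>C[C:9]1=[N:6][CH2:1][C@@H:4](C2CC2)[C:5]1(C)C`, in which C9-C5 and C1-C4 form. The methyl-bearing carbon at unsubstituted carbon path is `C[C:9]#[N+:6][CH2-:1].C[C:5](C)=[CH:4]C1CC1>>C[C:9]1=[N:6][CH2:1][C:5](C)(C)[C@@H:4]1C1CC1`, in which C9-C4 and C1-C5 form. In either case C4-C5 drops to a single bond, N6-C9 drops from a triple to a double bond, and the product as drawn is a five-membered ring holding one nitrogen. The methyl-bearing carbon at substituted carbon path thus sets the methyl group of C9 next to the two methyl groups of C5, with C1 next to the cyclopropyl-bearing C4. The other path sets C1 next to C5 and C4 next to C9.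

The forecaster reasoned that the filled orbital of the alkene would be largest at C4 and that the empty orbital of its partner would be largest at C9. That pairing should bring C9 onto C4 and C1 onto C5. The forecaster argued that the methyl on C9 would otherwise have to approach C5 directly. The cyclopropyl ring on C4 was thought to matter less than the two methyl groups on C5. The forecaster expected that the methyl-bearing carbon at unsubstituted carbon path would have the lower barrier.

The level is ωB97M-V/def2-TZVP//B3LYP-D3(BJ)/def2-SVP in the gas phase, the energies are given in electronic energy and a barrier is counted from the separated molecules, unless something else is named. On the barriers of the two paths, the blind forecast that the methyl-bearing carbon at unsubstituted carbon path would have the lower barrier does not hold: the barrier in electronic energy above the separated molecules at ωB97M-V/def2-TZVP//B3LYP-D3(BJ)/def2-SVP in the gas phase on the methyl-bearing carbon at unsubstituted carbon path, 10.6 kcal/mol, and that on the methyl-bearing carbon at substituted carbon path, 10.1 kcal/mol, are about the same. The computed separation of the two saddle points comes next: the barrier in electronic energy above the separated molecules at ωB97M-V/def2-TZVP//B3LYP-D3(BJ)/def2-SVP in the gas phase of the methyl-bearing carbon at substituted carbon path and that of the methyl-bearing carbon at unsubstituted carbon path lie 0.5 kcal/mol apart, which counts as about the same. Stated as a comparison of the two paths, the methyl-bearing carbon at substituted carbon path and the methyl-bearing carbon at unsubstituted carbon path lie too close to name a winner.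

The next question concerns the transition states themselves. Bond orders are Wiberg bond orders in the IAO basis, at B3LYP-D3(BJ)/def2-SVP. How far has each pair of new bonds come at its saddle point? In the calculation, C9-C5 stands at 24% of its change in bond order at the transition state of the methyl-bearing carbon at substituted carbon path, and C1-C4 stands at 24% of its change in bond order. For the other path, C9-C4 stands at 24% of its change in bond order at the transition state of the methyl-bearing carbon at unsubstituted carbon path, and C1-C5 stands at 24% of its change in bond order. Within each path the two new bonds can be compared directly: C9-C5 and C1-C4 are about equally far along at the transition state of the methyl-bearing carbon at substituted carbon path, and at the transition state of the methyl-bearing carbon at unsubstituted carbon path, C1-C5 and C9-C4 are about equally far along. Placed on the way from the reactants to the products, the transition state is early in both paths. Across the pair, the two paths are about the same in the mean share of their change in bond order that the two forming bonds have made and the synchronicity, all at the transition state.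

Ring closure ends at the two isomers `CC1=NC[C@@H](C2CC2)C1(C)C` and `CC1=NCC(C)(C)[C@@H]1C1CC1`. For these two products, the reaction energy in electronic energy between the separate, relaxed molecules of the two sides at ωB97M-V/def2-TZVP//B3LYP-D3(BJ)/def2-SVP in the gas phase on the methyl-bearing carbon at unsubstituted carbon path, -76.8 kcal/mol, and that on the methyl-bearing carbon at substituted carbon path, -76.5 kcal/mol, are about the same. A second pair of barriers stands beside the first: the barrier in electronic energy above the separated molecules at B3LYP-D3(BJ)/def2-SVP in the gas phase on the methyl-bearing carbon at unsubstituted carbon path, 7.6 kcal/mol, and that on the methyl-bearing carbon at substituted carbon path, 7.3 kcal/mol, are about the same.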